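The problem as set: the diazene `[H]/N=[CH:6]\[N:9]=[N:4]/[H]` meets the amide `C[C:5](N)=[O:8]` and gives the amino alcohol `[H]/N=[CH:6]\[C:5](C)(N)[OH:8]` plus `[N:4]#[N:9]`, written out as `[H]/N=[CH:6]\[N:9]=[N:4]/[H].C[C:5](N)=[O:8]>>[H]/N=[CH:6]\[C:5](C)(N)[OH:8].[N:4]#[N:9]`. How high is the barrier, and how long are C5-C6, O8-H4, C6-N9 and N4-H4 at the transition state? The convention for the answer comes next.

The RGD1 data set gives the saddle point and the energies: electronic energies at B3LYP-D3/TZVP in the gas phase, each side as the set optimised it, each molecule on its own. Ours, on the set's geometries, are the bond orders (Wiberg, IAO basis) and the IAO charges, at B3LYP-D3(BJ)/def2-SVP. The set assigned the saddle point to this reaction with a trained classifier, and it reports no path followed from it at a DFT level.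

The solution begins with the drawn structures. In the diazene, H4 sits on N4, N4 is doubly bonded to N9, and N9 is bonded to the imine carbon C6. In the amide, C5 is the carbonyl carbon and O8 its oxygen. Comparing the two sides, C5-C6 forms and O8-H4 forms, while C6-N9 breaks and N4-H4 breaks. The reacting atoms H4, N4, N9, C6, C5 and O8 close a ring of six atoms at the transition state.

How high should the climb be? The forecaster reasoned that release of dinitrogen would make the step strongly exothermic. It reasoned that the amide nitrogen would make C5 a poor electrophile, and that this should raise the barrier. The forecaster thought the bond from the imine carbon to N9 would be fairly strong. On the other side, the forecaster judged the amide oxygen to be fairly basic, which should ease the hydrogen transfer. For the geometry, it reasoned that the poor electrophile should demand a noticeable stretch of the breaking carbon-nitrogen bond. H4 was expected to lie roughly between N4 and O8.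

Now the computed energies. The saddle point stands at a barrier of 28.4 kcal/mol above the separate reactants. The blind forecast of 26.0 kcal/mol for the barrier was 2.4 kcal/mol too low. The two sides differ by a reaction energy that comes to -47.0 kcal/mol. The way back has a 75.4 kcal/mol reverse barrier above the separate products.

Next the geometry of the ring. The optimised structure has C5-C6 at 2.47 Å and O8-H4 at 1.19 Å and C6-N9 at 1.97 Å and N4-H4 at 1.28 Å at the transition state. On the hydrogen's new bond, the forecast of 1.30 Å for O8-H4 was 0.11 Å too long, which counts as a hit. For the bond that lets dinitrogen go: the forecast of 1.85 Å for C6-N9 was 0.12 Å too short, which counts as a hit.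

How far has each bond come? C5-C6 has made 19% of its change in bond order, and C6-N9 has made 55% of its change in bond order. For the two bonds to hydrogen, O8-H4 has made 51% of its change in bond order, and N4-H4 has made 50% of its change in bond order. The saddle point is central.

The answer: a barrier of 28.4 kcal/mol above the separate reactants at B3LYP-D3/TZVP; C5-C6 at 2.47 Å and O8-H4 at 1.19 Å and C6-N9 at 1.97 Å and N4-H4 at 1.28 Å at the transition state.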